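Which bonds are made and broken in the step `C/[N:6]=[CH:1]/[O:9][C:4](=O)c1cccc(Cl)c1>>C[N:6]([CH:1]=[O:9])[C:4](=O)c1cccc(Cl)c1`, and what sits at the reacting atoms?

The step drawn here, read from left to right, is a Mumm rearrangement.

The bond N6-C4 has to form, and the bond O9-C4 has to break, with C4 passing from O9 to N6. The reactant is neutral and has one ring, a benzene ring. Its N6 carries a methyl group and stands in a double bond to C1. C1 bears one hydrogen and a single bond to O9, and O9 has C4 as its second neighbour. C4 is a carbonyl carbon, bonded to its own oxygen and to the benzene ring, which carries a chlorine atom meta to C4. The product is a neutral imide. Its N6 has three carbon neighbours: the methyl carbon, C1 and C4. C1-N6 drops to a single bond and C1-O9 rises to a double bond, which makes C1, with its hydrogen, a formyl carbon. O9 is the oxygen of that formyl group, with C1 as its one neighbour. C4 is the carbonyl carbon of a meta-chlorobenzoyl group on N6. Of the reacting atoms, C1 alone carries a hydrogen.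

One set of geometries, optimised at B3LYP-D3(BJ)/def2-SVP, serves both levels; each reaction energy is taken between the reactant and the product, each at its lowest located minimum; the comparison is of electronic energies in the gas phase. This step's reaction energy reads -16.7 kcal/mol at B3LYP/def2-SVP and -19.3 kcal/mol at B3LYP-D3(BJ)/def2-SVP: the reaction energy shifts by -2.6 kcal/mol. In this class, with 147 steps counted, the same change of level shifts the reaction energy by -2.5 kcal/mol in the median, by -3.3 kcal/mol to -1.1 kcal/mol in eight of ten; this step, one of those counted, lies inside that span. For a further step of this class, the class's rule gives that step's reaction energy at B3LYP-D3(BJ)/def2-SVP as the one at B3LYP/def2-SVP less 2.5 kcal/mol, give or take 1.4 kcal/mol, as far as that span reaches from the median; that margin is on the change of level alone. On this step: -16.7 kcal/mol less 2.5 kcal/mol gives -19.2 kcal/mol, against -19.3 kcal/mol at B3LYP-D3(BJ)/def2-SVP; the two values lie 0.1 kcal/mol apart, inside the margin.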